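`OC1[O:9][CH:4]1[OH:1].C[CH:3]=[CH2:6]`

Notes to self on the ring-opening addition to propene. On seeing the structures, the forecaster thought of a cyclic group transfer through a ring of six atoms. The forecaster reasoned that the hydroxyl group on C4 should be the engine. It reasoned that the departing H1 would leave negative charge building on O1, and that this charge would push the ring bond apart. Proton transfer and ring opening were therefore expected to be coupled, with O9 expected to turn nucleophilic toward the alkene. The forecaster argued that an alkene without activation should be costly to attack, and that opening the three-membered ring would only partly pay for this. That reasoning is where its guess for the barrier came from. For the geometry, the forecaster expected the proton shift to run on while the new carbon-oxygen bond would stay long. It reasoned that the alkene carbon would engage only once the ring had begun to open. The forecaster judged that an advanced proton shift and a lagging carbon-oxygen bond should balance out to a central transition state.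

Now the structures themselves, so that I can find the atoms again. The whole step is `OC1[O:9][CH:4]1[OH:1].C[CH:3]=[CH2:6]>>C[CH:3]([O:9]C(O)[CH:4]=[O:1])[CH3:6]`. For the names, partner A is `OC1[O:9][CH:4]1[OH:1]`, which bears O1, H1, C4 and O9, and partner B is `[CH2:6]=[CH:3]C`, which bears C3 and C6. Reading off the drawing: C6-H1 forms and C3-O9 forms, while O1-H1 breaks and C4-O9 breaks. C4-O1 rises to a double bond, and C3-C6 drops to a single bond. The six reacting atoms C6, H1, O1, C4, O9 and C3 make up the ring of the transition state. The second hydroxyl group sits on the other ring carbon and is still there in the product `CC(C)OC(O)C=O`.

What does the saddle point look like? The calculation gives C6-H1 at 1.26 Å and C3-O9 at 2.37 Å and O1-H1 at 1.36 Å and C4-O9 at 1.92 Å at the transition state. For reference, the two bonds that break start from O1-H1 at 0.98 Å at the reactant end of the path and C4-O9 at 1.42 Å. The two new bonds end up with C6-H1 at 1.10 Å at the product end of the path and C3-O9 at 1.44 Å.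

A convention before the next numbers: bond orders are Wiberg bond orders in the IAO basis and charges are IAO charges. How far has each bond gone? By the calculation, O1-H1 has made 62% of its change in bond order at the transition state, and C4-O9 has made 56% of its change in bond order. On the forming side, C6-H1 has made 54% of its change in bond order, whereas C3-O9 has made 23% of its change in bond order. As for the overall position, on average the four forming and breaking bonds stand at 49% of their change in bond order. On the sequence, along the path O1-H1 changes before C3-O9, and along the path C4-O9 changes before C3-O9. The calculation also finds that along the path the bonds change in one stage.

What moves in the imaginary mode? The transition state has a single imaginary frequency of 790i cm-1. Within it, of the stretching of the four forming and breaking bonds in the imaginary mode, O1-H1 makes up 55%, and of the stretching of the four forming and breaking bonds in the imaginary mode, C6-H1 makes up 41%. The charge on the ring oxygen goes from -0.45 e on O9 at the reactant end of the path to -0.57 e on O9 at the transition state. Between the fragments, partner B has given up 0.24 e of charge at the transition state.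

Now the energies, and the convention once: energies are given in electronic energy at B3LYP-D3(BJ)/def2-SVP in the gas phase, unless something else is named, and a barrier is counted from the separated molecules. The calculation gives a barrier of 28.7 kcal/mol in electronic energy above the separated molecules at B3LYP-D3(BJ)/def2-SVP in the gas phase. Where does the cost sit? Splitting it by fragment, the electronic distortion energy of partner B at B3LYP-D3(BJ)/def2-SVP in the gas phase, 9.7 kcal/mol, is smaller than that of partner A, 68.9 kcal/mol. Set against this stands an electronic interaction energy of -49.8 kcal/mol between the two distorted partners at the transition state at B3LYP-D3(BJ)/def2-SVP in the gas phase.

Verdicts, item by item. On the height: the blind forecast of 38.0 kcal/mol for the barrier in electronic energy above the separated molecules at B3LYP-D3(BJ)/def2-SVP in the gas phase came out 9.3 kcal/mol too high. On the breaking bond to hydrogen: the blind forecast of 1.25 Å for O1-H1 at the transition state came out 0.11 Å too short, which counts as a hit. On the new carbon-oxygen bond: the forecast of 2.05 Å for C3-O9 came out 0.32 Å too short. On where the transition state lies: the blind forecast that the transition state would be central holds: this is a central transition state. For steps of this kind the more reliable ωB97M-V/def2-TZVP puts the barrier about 8 kcal/mol higher than B3LYP-D3(BJ)/def2-SVP does, which would make it about 37 kcal/mol for this step.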